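Let us start with what the forecaster has in front of it: the drawn step, `C=[C:4]1[O:9][C:1](=O)[C@:6]1(C)C(=O)N(C)C>>C=[C:4]=[O:9].CN(C)C(=O)[C:6](C)=[C:1]=O`, along with the bonds that change, the level and the medium. What it lacks is every computed number: it has no energy, no length and no bond order.

We read the drawing together. The reactant holds a four-membered ring. That ring runs through C4, O9, C1 and C6 and closes back on C4. C4 carries the methylene group outside the ring, C1 carries the carbonyl oxygen, and C6 carries a methyl group and the dimethylamide group. C6-C4 breaks and C1-O9 breaks. C6-C1 rises to a double bond, and O9-C4 rises to a double bond. On the right of the arrow stand `C=[C:4]=[O:9]`, built from C4 and O9 with the methylene, and `C[C:6](=[C:1]=O)C(=O)N(C)C`, built from C1 and C6.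

The step drawn here, read from left to right, is a [2+2] cycloreversion of a 4-alkylidene beta-lactone to two ketenes.

Now the forecaster's reasoning, which starts from charge. Breaking C6-C4 would leave negative charge on C6 between two carbonyl groups, and positive charge on C4 would sit next to O9. The forecaster judged that opening C1-O9 would offer a poorer pair of charges. From this the forecaster expected C6-C4 to be the more stretched ring bond at the transition state, and it expected C1-O9 to stay nearer its ring value. The forecaster argued that relief of the four-membered ring and this help from the substituents would pull the barrier down, while the loosening of a carbon-carbon and a carbon-oxygen bond would keep it up. The forecaster judged that one bond largely broken and the other partly broken would put the transition state midway between reactant and product. It also thought that the ketenes would be high in energy, so the step would lack a strong push toward the products.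

Now we turn to the calculation. The optimised saddle point has a single imaginary frequency of 487i cm-1. The path has a single stage. Of the stretching of the two breaking bonds in the imaginary mode, C6-C4 makes up 50%.

Next we take the two breaking bonds one at a time. Along the ring we find C6-C4 measuring 1.52 Å at the reactant end of the path, then C6-C4 measuring 1.77 Å at the transition state. The forecast of 2.15 Å for C6-C4 came out 0.38 Å too long.

The opposite side of the ring has C1-O9 measuring 1.37 Å at the reactant end of the path, then C1-O9 measuring 2.29 Å at the transition state. The forecast of 1.85 Å for C1-O9 came out 0.44 Å too short.

Lengths take us this far, and we go on to bond orders: by bond order is meant the Wiberg bond order in the IAO basis, by charge the IAO charge, at B3LYP-D3(BJ)/def2-SVP. At the saddle point we read a C6-C4 bond order of 0.58 at the transition state and a C1-O9 bond order of 0.14. The two ring bonds that stay stand at a C6-C1 bond order of 1.22 and an O9-C4 bond order of 1.46. C6-C4 has made 40% of its change in bond order, and C1-O9 has made 86% of its change in bond order. The two breaking bonds have made 63% of their change in bond order on average. The blind forecast that the transition state would be central does not hold: the transition state is late.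

Energies are the last thing on our board, and we fix the convention: barriers are counted from the reactant at its lowest located minimum; unless something else is named they are given in electronic energy, in the gas phase, at ωB97M-V/def2-TZVP//B3LYP-D3(BJ)/def2-SVP. Between the two sides of the arrow the calculation gives a reaction energy in electronic energy between the separate, relaxed molecules of the two sides at ωB97M-V/def2-TZVP//B3LYP-D3(BJ)/def2-SVP in the gas phase that comes to 25.1 kcal/mol. For the climb to the saddle point we write down a 50.5 kcal/mol barrier in electronic energy above the reactant at its lowest located minimum at ωB97M-V/def2-TZVP//B3LYP-D3(BJ)/def2-SVP in the gas phase. The blind forecast of 32.0 kcal/mol for the barrier in electronic energy above the reactant at its lowest located minimum at ωB97M-V/def2-TZVP//B3LYP-D3(BJ)/def2-SVP in the gas phase came out 18.5 kcal/mol too low.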